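Which groups sit on or next to the reacting atoms of `[CH:6]#[N+:7][NH-:3].C/[CH:1]=[N:8]/c1ccccc1>>C[C@@H:1]1[NH:3][N:7]=[CH:6][N:8]1c1ccccc1`? As drawn, from left to right, this step is a 1,3-dipolar cycloaddition of a nitrile imine to an imine.

The nitrile imine on the left is a chain of three atoms. C6 carries one hydrogen and a triple bond to N7. N7 bears the formal positive charge and a single bond to N3, and N3 carries one hydrogen and the formal negative charge. In the imine, C1 carries a methyl group and one hydrogen and is double-bonded to N8, which carries a phenyl group.

What stands on the right? A single neutral molecule with a five-membered ring that runs C1, N3, N7, C6, N8 and back to C1. C1 is a stereocentre there, drawn in one configuration, with a methyl group and one hydrogen beside its two ring nitrogens.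

Which bonds are new, and which are gone? Two bonds form, and each links an end of the chain to an atom of the imine: C6-N8 joins the carbon end to the imine nitrogen, and N3-C1 joins the nitrogen end to the imine carbon. No pair of bonded atoms on the left comes apart. C6-N7 is drawn as a double bond on the right, and N8-C1 drops to a single bond.

The comparison is of electronic energies in the gas phase; by reaction energy is meant the difference between the separate, relaxed molecules of the two sides; only the level of the energy changes: the geometries are those of B3LYP-D3(BJ)/def2-SVP.

At B3LYP-D3(BJ)/def2-SVP this step's reaction energy is -59.6 kcal/mol; at ωB97M-V/def2-TZVP it is -62.4 kcal/mol, a shift of -2.8 kcal/mol.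

Within the class, over 49 counted steps, the shift has a median of -3.0 kcal/mol, eight of ten from -4.9 kcal/mol to -1.7 kcal/mol; among those counted, this step lies inside that span.

Given a further step of the class, the class's rule gives its reaction energy at ωB97M-V/def2-TZVP as the one at B3LYP-D3(BJ)/def2-SVP less 3.0 kcal/mol; the margin is 1.9 kcal/mol, as far as that span reaches from the median; the margin tells how well the one level can stand in for the other in this class, not how accurate either is.

On this step: -59.6 kcal/mol less 3.0 kcal/mol gives -62.6 kcal/mol; the value computed at ωB97M-V/def2-TZVP is -62.4 kcal/mol, 0.2 kcal/mol away, inside the margin.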